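All four paths leave from the same pair of molecules: the diene `C[C:6]([CH:7]=[CH2:4])=[CH2:9]` and the aldehyde `N#Cc1cccc([CH:1]=[O:2])c1`. What does the drawing settle at the outset? C1 and O2 of the aldehyde group must each find one end of the diene, and those ends are C4 and C9. The two ends differ: a methyl group stands on C6, the neighbour of C9, and C7, the neighbour of C4, bears hydrogen. Two pairings are therefore possible.

In the meta pairing the reaction is drawn `C[C:6]([CH:7]=[CH2:4])=[CH2:9].N#Cc1cccc([CH:1]=[O:2])c1>>C[C:6]1=[CH:7][CH2:4][O:2][C@H:1](c2cccc(C#N)c2)[CH2:9]1`. Here C9-C1 forms and C4-O2 forms. In the para pairing it is drawn `C[C:6]([CH:7]=[CH2:4])=[CH2:9].N#Cc1cccc([CH:1]=[O:2])c1>>C[C:6]1=[CH:7][CH2:4][C@H:1](c2cccc(C#N)c2)[O:2][CH2:9]1`. Here C4-C1 forms and C9-O2 forms. Either way a ring of six atoms appears in the product, C1-O2, C4-C7 and C6-C9 drop to single bonds, and C6-C7 rises to a double bond. Each pairing then comes under two names, exo and endo, which gives four paths: exo meta, endo meta, endo para and exo para. Inside a pairing the bonds that form are identical, and the name alone tells the two paths apart.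

What has to be known, then? How far have the new bonds come at each transition state? How high is each barrier? And does any gap between the barriers go with the pairing, or with the name?

The first question needs a yardstick for a bond in the making: by bond order is meant the Wiberg bond order in the IAO basis, by charge the IAO charge, at B3LYP-D3(BJ)/def2-SVP. Take the exo meta path. C9-C1 stands at 45% of its change in bond order at the transition state of the exo meta path, and C4-O2 stands at 38% of its change in bond order. Turning to endo meta, C9-C1 stands at 45% of its change in bond order at the transition state of the endo meta path, and C4-O2 stands at 39% of its change in bond order. Now the para pairing, with its other two bonds. On the endo side, C4-C1 stands at 44% of its change in bond order at the transition state of the endo para path, and C9-O2 stands at 40% of its change in bond order. One path remains, exo para. C4-C1 stands at 43% of its change in bond order at the transition state of the exo para path, and C9-O2 stands at 41% of its change in bond order. Do the two bonds of exo para stand level? At the transition state of the exo para path, C4-C1 and C9-O2 are about equally far along. Where do these transition states stand along their paths? The transition state is central in all four paths.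

Progress along a bond is one thing and height another. How high does each path go? What follows is electronic energy at ωB97M-V/def2-TZVP on geometries from B3LYP-D3(BJ)/def2-SVP in the gas phase, with each barrier counted from the separated molecules, wherever nothing else is named. Set side by side, the paths come out in rising order of the barrier in electronic energy above the separated molecules at ωB97M-V/def2-TZVP//B3LYP-D3(BJ)/def2-SVP in the gas phase: the endo meta path, 22.0 kcal/mol; the endo para path, 25.2 kcal/mol, and the exo meta path, 25.2 kcal/mol, about the same; the exo para path, 27.2 kcal/mol.

Now the comparison under the endo name, meta against para. The endo meta path is favoured over the endo para path, of the paths computed, and the barrier in electronic energy above the separated molecules at ωB97M-V/def2-TZVP//B3LYP-D3(BJ)/def2-SVP in the gas phase of the endo meta path lies 3.2 kcal/mol below that of the endo para path. And exo against endo inside the meta pairing? The barrier in electronic energy above the separated molecules at ωB97M-V/def2-TZVP//B3LYP-D3(BJ)/def2-SVP in the gas phase of the endo meta path lies 3.2 kcal/mol below that of the exo meta path. Across the four paths, the series has a range of 5.2 kcal/mol between the lowest and the highest value of the barrier in electronic energy above the separated molecules at ωB97M-V/def2-TZVP//B3LYP-D3(BJ)/def2-SVP in the gas phase in the series.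

What differs at the atoms of the two endo paths? At the diene ends, the endo meta path shows C9 with a charge of -0.29 e at the transition state of the endo meta path and C4 with a charge of -0.12 e. At the aldehyde atoms, it shows C1 with a charge of 0.15 e and O2 with a charge of -0.45 e. At the diene ends, the endo para path shows C4 with a charge of -0.28 e at the transition state of the endo para path and C9 with a charge of -0.13 e. At the aldehyde atoms, it shows C1 with a charge of 0.15 e and O2 with a charge of -0.44 e.

One question remains: what is the energy of each product side against the starting pair? In rising order of the reaction energy in electronic energy between the separate, relaxed molecules of the two sides at ωB97M-V/def2-TZVP//B3LYP-D3(BJ)/def2-SVP in the gas phase: the endo meta path, -26.4 kcal/mol, and the exo meta path, -26.4 kcal/mol, and the endo para path, -26.3 kcal/mol, and the exo para path, -26.3 kcal/mol, about the same.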